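`O=[N+]([O-])c1ccc([CH2:3]/[CH:10]=[CH:6]\[CH:1]=[CH:7]/[CH:5]=[CH2:8])cc1>>O=[N+]([O-])c1ccc(/[CH:3]=[CH:10]/[CH:6]=[CH:1]\[CH:7]=[CH:5]/[CH3:8])cc1`

`CC(C)(C)[CH2:3]/[CH:10]=[CH:6]\[CH:1]=[CH:7]/[CH:5]=[CH2:8]>>CC(C)(C)/[CH:3]=[CH:10]/[CH:6]=[CH:1]\[CH:7]=[CH:5]/[CH3:8]`

As drawn, from left to right, either reaction is a [1,7]-sigmatropic hydrogen shift.

The single change between the two structures is the group on C3: a 4-nitrophenyl ring in the 4-nitrophenyl member, a tert-butyl group in the tert-butyl member. Each reactant is an open chain of seven carbons, running C3, C10, C6, C1, C7, C5, C8, with double bonds at C10-C6, C1-C7 and C5-C8 and a methylene end at C8. C3 is the one saturated carbon of this chain, and it carries H3, the varied group and C10. In both reactions H3-C3 breaks and H3-C8 forms. C3-C10, C6-C1 and C7-C5 each rise to a double bond, while C10-C6, C1-C7 and C5-C8 each drop to a single bond. The varied group therefore stands directly on C3, an atom that loses its bond to H3, and the bond joining the group to C3 is neither made nor broken. The 4-nitrophenyl ring is joined to C3 through the ring carbon opposite the one bearing the nitro group. The tert-butyl group is joined through its central carbon, which bears three methyl groups. Each product is an open chain with a methyl end at C8, which now holds the former H3, and with the varied group on the doubly bonded carbon C3.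

Which barrier is the lower is said only for gaps over 1.0 kcal/mol; the numbers compared are electronic energies at B3LYP-D3(BJ)/def2-SVP; for either member a barrier is the height above the reactant at its lowest located minimum; no structure is optimised anew in the solvent model: the geometries are the gas-phase ones. In the gas phase one finds a barrier of 17.8 kcal/mol for the 4-nitrophenyl member and of 21.4 kcal/mol for the tert-butyl member, a gap of 3.6 kcal/mol with the 4-nitrophenyl member as the lower. In a conductor-like polarizable continuum model of acetonitrile, the 4-nitrophenyl member has a barrier of 18.4 kcal/mol and the tert-butyl member one of 21.8 kcal/mol, a gap of 3.4 kcal/mol with the 4-nitrophenyl member as the lower. Set against the gas phase, the conductor-like model of acetonitrile moves the 4-nitrophenyl member's barrier by +0.6 kcal/mol and the tert-butyl member's by +0.4 kcal/mol: the gap (the tert-butyl member's barrier less the 4-nitrophenyl member's) goes from +3.6 kcal/mol to +3.4 kcal/mol and so moves by 0.2 kcal/mol. With 164 pairs of 66 reactions of this class counted, by size, the median move is 0.5 kcal/mol for a barrier and 0.1 kcal/mol for a gap, and eight gaps of ten move by 0.5 kcal/mol or less; where the gap is called in the gas phase, in 102 pairs, the order holds in the conductor-like model of acetonitrile in 95, turns in none and is too close to call in 7; this pair is among those counted. Should a further pair of this class come up, the gap in the conductor-like model of acetonitrile is estimated as the gap in the gas phase, plus or minus 0.5 kcal/mol in eight cases of ten; a barrier by itself moves by 0.5 kcal/mol in the median, at least twice as far as a gap (0.1 kcal/mol); these numbers leave aside how near the continuum model comes to the truth. Here the gap moves by 0.2 kcal/mol, which is within the allowance of 0.5 kcal/mol; the 4-nitrophenyl member has the lower barrier in the gas phase and in the conductor-like model of acetonitrile alike: the order holds.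

How often such an estimate holds was counted on some computed cases of the class; for further cases it may hold less often.

On the same geometries the more reliable ωB97M-V/def2-TZVP gives gas-phase barriers of 24.9 kcal/mol for the 4-nitrophenyl member and 27.5 kcal/mol for the tert-butyl member.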